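A: Start from the drawing, `C[C:3](=[O:2])[C:7](C)(C[OH:4])[CH3:9]>>C[C:3]([OH:2])([CH3:9])[C:7]1(C)C[O:4]1`. C3 is a ketone carbon: it carries O2 as a double bond, a methyl group, and the quaternary carbon C7. C7 bears two methyl groups, one of them C9, and a methylene group that ends in the hydroxyl O4-H4.

B: And the product?

A: The product `C[C:3]([CH3:9])([OH:2])[C:7]1(C)C[O:4]1` is a tertiary alcohol next to a three-membered ring of C7, the methylene carbon and O4. Three bonds form, namely C3-C9, C7-O4 and O2-H4. Two bonds break, namely C7-C9 and O4-H4. The double bond C3-O2 drops to a single bond. At the transition state the reacting atoms form a ring of six atoms.

B: What would one expect from the drawing alone?

A: The forecaster reasoned that the proton moving to O2 should leave C3 like a carbocation. It therefore expected the new bond from C9 to C3 to start before the old bond from C9 to C7 gave way to the same extent. It pictured the methyl group as bridging the two carbons.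

B: And the ring closure?

A: The forecaster thought that O4 could reach C7 only once the methyl group had left it. It expected a path in two stages through one saddle, with proton transfer and methyl shift to come first and closure second.

B: Position and height of the saddle?

A: The forecaster argued that the product should lie above the reactant, since a small ring would replace the carbonyl double bond. From that it expected a late transition state. It also expected a very high barrier, since nothing would assist a neutral alkyl shift coupled to a hydrogen transfer.

B: Conventions, then the path.

A: For the energies, unless something else is named, an energy here is an electronic energy at B3LYP-D3(BJ)/def2-SVP in the gas phase, and a barrier is counted from the minimum at the reactant end of the path. For the bonds, charges are IAO charges and bond orders are Wiberg bond orders in the IAO basis.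

B: Where do the methyl group and the proton stand in the opening part of the stretch?

A: Look at C9 between its two carbons and at H4 between its two oxygens: at 25% of the stretch of the path in which the bonds change the electronic energy at B3LYP-D3(BJ)/def2-SVP in the gas phase is 58.6 kcal/mol above the minimum at the reactant end of the path, with C3-C9 at 1.95 Å (bond order 0.29), C7-O4 at 2.35 Å (0.05), O2-H4 at 1.75 Å (0.10), C7-C9 at 2.01 Å (0.63), O4-H4 at 0.98 Å (0.77).

B: Where along the stretch is the top?

A: In the calculation, the transition state comes at 55% of the stretch of the path in which the bonds change. The climb to it comes out as a 72.2 kcal/mol barrier in electronic energy above the minimum at the reactant end of the path at B3LYP-D3(BJ)/def2-SVP in the gas phase. A single-point energy on the same geometry gives a 73.8 kcal/mol barrier in electronic energy above the minimum at the reactant end of the path at ωB97M-V/def2-TZVP//B3LYP-D3(BJ)/def2-SVP in the gas phase.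

B: What of the forecast height?

A: The blind forecast of 62.0 kcal/mol for the barrier in electronic energy above the minimum at the reactant end of the path at B3LYP-D3(BJ)/def2-SVP in the gas phase lies 10.2 kcal/mol under the calculated value.

B: And the place of the saddle among the bond changes?

A: On that count, the blind forecast that the transition state would be late does not hold: judged by how far the bond changes have come, the transition state is central.

B: Now the sequence, carbon against oxygen.

A: For the methyl shift and the proton, along the path C3-C9 changes before O2-H4. For the ring closure, along the path C7-O4 lags behind C7-C9. For the proton itself, along the path O2-H4 and O4-H4 change together.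

B: The two bonds at C9?

A: The blind forecast that C3-C9 would change before C7-C9 along the path gets no firm call, and the numbers point both ways: in the opening part of the stretch the bond orders put C7-C9 slightly ahead, while the lengths have C9 already slightly nearer to C3 than to C7.

B: Does the path divide?

A: As to its shape, the forecast that the path would run in two stages does not hold: the path runs in one stage.

B: Then the far end. What is there to see at the oxirane ring and the new hydroxyl group?

A: Look at C7 and O4, and at the former H4 on O2: at 100% of the stretch of the path in which the bonds change the electronic energy at B3LYP-D3(BJ)/def2-SVP in the gas phase is 35.3 kcal/mol above the minimum at the reactant end of the path, with C3-C9 at 1.54 Å (bond order 0.98), C7-O4 at 1.62 Å (0.83), O2-H4 at 0.98 Å (0.78), C7-C9 at 2.49 Å (0.01), O4-H4 at 1.77 Å (0.09).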